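How much of the new ring is actually there at the top of the climb? The reaction as drawn is `c1csc([C:6]#[N+:1][O-:5])c1.C[C:3](C)=[CH2:9]>>C[C:3]1(C)[O:5][N:1]=[C:6](c2cccs2)[CH2:9]1`. As drawn, from left to right, this step is a 1,3-dipolar cycloaddition of a nitrile oxide to an alkene. Partner A is `[O-:5][N+:1]#[C:6]c1cccs1`, which bears N1, O5 and C6, and partner B is `[CH2:9]=[C:3](C)C`, which bears C3 and C9.

Start with what the drawing tells a chemist. In partner A, a chain of three atoms runs from C6 through N1 to O5, and C6 carries a thiophene ring. In partner B, C3 carries two methyl groups and C9 is a bare methylene end. Two bonds form: C6-C9 and O5-C3. They tie both ends of the chain to the alkene, and a ring closes through O5, N1, C6, C9 and C3. C9-C3 drops to a single bond. C6-N1 is drawn triple on the left and double on the right. So the substituted end of the alkene meets oxygen, and the bare end meets the carbon with the thiophene ring.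

That leaves plain questions. How long are the two new contacts at the saddle point, and how far has each come? What does each partner pay to get into shape? How high is the climb, and where does the step end?

The optimised transition state, which has a single imaginary frequency of 398i cm-1, shows 2.22 Å for C6-C9 and 2.44 Å for O5-C3 at the transition state. In the finished ring, the same contacts appear as C6-C9 at 1.51 Å at the product end of the path and O5-C3 at 1.47 Å. By bond order is meant the Wiberg bond order in the IAO basis, by charge the IAO charge, at B3LYP-D3(BJ)/def2-SVP. The bond order of C6-C9 at the transition state, 0.29, is larger than that of O5-C3, 0.17. The two forming bonds have made 24% of their change in bond order on average at the transition state, and the transition state is early. The old bonds are still strong at that point, with a C6-N1 bond order of 2.04 at the transition state and a C9-C3 bond order of 1.63. Along the path the bonds change in one stage.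

Now for the energies. The setting, unless another is named: free energy (harmonic, 1 M), PBE0-D3(BJ)/def2-TZVP//B3LYP-D3(BJ)/def2-SVP, the gas phase, with a barrier measured from the separated molecules. Which partner gives electrons to the other? The frontier orbitals offer this: the gap from the HOMO of partner B to the LUMO of partner A at B3LYP-D3(BJ)/def2-SVP, 5.0 eV, is smaller than the gap from the HOMO of partner A to the LUMO of partner B at B3LYP-D3(BJ)/def2-SVP, 6.8 eV. And who pays for the bending? Here the electronic distortion energy of partner A at B3LYP-D3(BJ)/def2-SVP in the gas phase, 18.0 kcal/mol, is larger than that of partner B, 4.3 kcal/mol. The balance for the whole encounter is simple: the 18.0 kcal/mol of electronic energy to distort partner A, the 4.3 kcal/mol of electronic energy to distort partner B and the electronic interaction energy of -13.9 kcal/mol between them add up to the barrier of 8.4 kcal/mol in electronic energy above the separated molecules at B3LYP-D3(BJ)/def2-SVP in the gas phase.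

How high is the climb in the usual setting? The calculation gives a 21.1 kcal/mol barrier at PBE0-D3(BJ)/def2-TZVP//B3LYP-D3(BJ)/def2-SVP in the gas phase, in free energy (harmonic, 1 M), above the separated molecules. And where does the step end? The computed finish is a -35.1 kcal/mol reaction energy at PBE0-D3(BJ)/def2-TZVP//B3LYP-D3(BJ)/def2-SVP in the gas phase, in free energy (harmonic, 1 M), between the separate, relaxed molecules of the two sides.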